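Here is our step on the board: `N[C@@H]1CCN(c2cc3c(c([S@@:9]([CH2:5][CH:8]=[CH2:1])=[O:6])c2F)c(=O)c(C(=O)O)cn3C2CC2)C1>>[O:6]([S:9]c1c2c(c(C(O)=O)cn(c2cc(N2CC[C@@H](N)C2)c1F)C1CC1)=O)[CH2:1][CH:8]=[CH2:5]`.

C1-O6 has to form and C5-S9 has to break. Alongside them, S9-O6 becomes single, C8-C5 becomes a double bond and C1-C8 becomes single. Read left to right, the step is a [2,3]-sigmatropic shift of an allyl sulfoxide.

What sits on the reacting atoms? C5 is a methylene on sulfur, C8 carries one hydrogen, and C1 is a terminal methylene. S9 bears O6, the allyl chain and a ring carbon of the fused bicyclic core. That ring carbon has a fluorine-bearing carbon on one side and, on the other, a ring-fusion carbon joined to the ring carbonyl. In the reactant as drawn, S9 is a stereocentre; in the product it has two neighbours, O6 and that ring carbon.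

For what comes next, the bond orders are Wiberg's, from GFN2-xTB. So we can put our questions. How long are the forming and breaking bonds at the saddle point? What bond orders do they carry, and what do the allyl carbons and the sulfur-oxygen link look like in that same picture?

For the bond that breaks, we write down C5-S9 at 1.84 Å at the path's reactant end and C5-S9 at 2.38 Å at the transition state. For the bond that forms, we have C1-O6 of length 1.99 Å at the saddle and C1-O6 at 1.43 Å at the product end.

Turning to the saddle point's bond orders, the computation yields a C1-O6 bond order of 0.35 at the saddle point and a C5-S9 bond order of 0.38. Across the allyl carbons we read a C8-C5 bond order of 1.48 and a C1-C8 bond order of 1.45. Between sulfur and oxygen sits an S9-O6 bond order of 1.61.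

Now the energies, and for these, the scale is gas-phase electronic energy, from the reactant-side minimum, save where noted. Both energies and geometries were obtained with the neural network potential OrbMol v2.

How high is the climb? We write down a barrier that comes to 23.7 kcal/mol. The path started from one initial conformer.

And where does the step finish? Beside the barrier we put a reaction energy of -3.1 kcal/mol between the two end minima. The potential stands in for ωB97M-V/def2-TZVPD. A correction fitted to DFT on related steps lowered the energy of the saddle point by three tenths of a kcal/mol. The gas-phase reaction energy does not settle the direction: in solution an allylic sulfoxide is usually more stable than its sulfenate, though less so with an electron-poor ring on sulfur.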